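`Br[C:3]#[N+:6][O-:8].CC[C:9]#[C:7]C(=O)OC`

Five atoms carry the whole change: C3, N6 and O8 of `Br[C:3]#[N+:6][O-:8]`, and C7 and C9 of `CC[C:9]#[C:7]C(=O)OC`. At the saddle point these reacting atoms form a ring of five atoms. In the bromine-bearing reactant C3 holds the bromine and is drawn with a triple bond to N6, which has a formal positive charge; O8, at the other end, has the formal negative charge. In the alkyne, C7 holds the methyl ester group and C9 the ethyl group. The product `CC[c:9]1[o:8][n:6][c:3](Br)[c:7]1C(=O)OC` tells which ends meet. C3-C7 forms, so the carbon with the bromine becomes the neighbour of the carbon with the ester group. O8-C9 forms, so the oxygen ends up next to the carbon with the ethyl group. Both formal charges are gone in the product as drawn, and both substituents of the alkyne and the bromine stay on their atoms.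

The saddle point and the minima on both sides of it were optimised at B3LYP-D3(BJ)/def2-SVP in the gas phase. Every other level named below is a single point on those geometries. How high is the barrier at each of these levels? What does each level give for the reaction energy? By how much does each barrier differ from that of the geometry's own level?

A convention comes before the energies: energies are given in electronic energy at B3LYP-D3(BJ)/def2-SVP in the gas phase, unless something else is named, and a barrier is counted from the separated molecules. For the geometry's own level the calculation gives a barrier in electronic energy above the separated molecules at B3LYP-D3(BJ)/def2-SVP in the gas phase that comes to 5.8 kcal/mol. With the other basis set the result is a barrier in electronic energy above the separated molecules at B3LYP/6-31G(d)//B3LYP-D3(BJ)/def2-SVP in the gas phase that comes to 10.7 kcal/mol. The next level in the series yields a barrier in electronic energy above the separated molecules at PBE0-D3(BJ)/def2-SVP//B3LYP-D3(BJ)/def2-SVP in the gas phase that comes to 6.6 kcal/mol. The fourth level returns a barrier in electronic energy above the separated molecules at ωB97M-V/def2-TZVP//B3LYP-D3(BJ)/def2-SVP in the gas phase that comes to 9.8 kcal/mol.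

The reaction energies are taken in the same order of levels. Ring formation comes with a reaction energy of -93.1 kcal/mol in electronic energy between the separate, relaxed molecules of the two sides at B3LYP-D3(BJ)/def2-SVP in the gas phase. The second entry is a reaction energy of -90.5 kcal/mol in electronic energy between the separate, relaxed molecules of the two sides at B3LYP/6-31G(d)//B3LYP-D3(BJ)/def2-SVP in the gas phase. Then comes a reaction energy of -100.4 kcal/mol in electronic energy between the separate, relaxed molecules of the two sides at PBE0-D3(BJ)/def2-SVP//B3LYP-D3(BJ)/def2-SVP in the gas phase. The series closes with a reaction energy of -97.3 kcal/mol in electronic energy between the separate, relaxed molecules of the two sides at ωB97M-V/def2-TZVP//B3LYP-D3(BJ)/def2-SVP in the gas phase.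

The shifts of the barrier against the geometry's own level remain. For the second level, going from B3LYP-D3(BJ)/def2-SVP to B3LYP/6-31G(d)//B3LYP-D3(BJ)/def2-SVP, in electronic energy in the gas phase, raises the barrier, counted from the separated molecules, by 4.9 kcal/mol. For the third, going from B3LYP-D3(BJ)/def2-SVP to PBE0-D3(BJ)/def2-SVP//B3LYP-D3(BJ)/def2-SVP, in electronic energy in the gas phase, moves the barrier, counted from the separated molecules, by 0.9 kcal/mol, which counts as about the same. For the fourth, going from B3LYP-D3(BJ)/def2-SVP to ωB97M-V/def2-TZVP//B3LYP-D3(BJ)/def2-SVP, in electronic energy in the gas phase, raises the barrier, counted from the separated molecules, by 4.0 kcal/mol.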